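A: The forecaster could see the structures, the bonds that change, the level, the medium and what was asked. It could see no number from the calculation. As drawn, the step is `CS[C:1]([O:5][CH2:7][C:6](c1ncco1)=[CH2:9])=[S:4]>>CS[C:1](=[O:5])[S:4][CH2:9][C:6](c1ncco1)=[CH2:7]`.

B: What can be read off the drawing?

A: C1 carries a methylthio group, is double-bonded to S4 and is joined through O5 to C7. C6 carries the oxazole ring and links C7 to C9, and C6-C9 is the double bond. S4-C9 forms and O5-C7 breaks. C6-C9 drops to a single bond, while C7-C6 rises to a double bond. C1-O5 rises to a double bond, and S4-C1 drops to a single bond.

A: As drawn, from left to right, this step is a concerted [3,3] rearrangement of an O-allylic thiono compound to the S-allylic thiolo compound.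

B: And the reacting atoms?

A: C1, O5, C7, C6, C9 and S4 form a ring of six atoms, and on this path the ring is a boat.

B: What did the forecaster make of that?

A: The forecaster reasoned that trading a carbon-sulfur double bond for a carbon-oxygen double bond would make the step clearly downhill. It argued that such a step should have a transition state resembling the reactant.

B: And the height of the barrier?

A: The forecaster thought the boat would cost extra energy. It reasoned that conjugation with the oxazole ring should ease the barrier a little.

B: The bond lengths?

A: The forecaster expected O5-C7 to be stretched yet still clearly a bond. It expected S4-C9 to stay long because of the large radius of sulfur. The forecaster inferred an early transition state from those two bonds and the downhill step.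

B: Now the calculation. How high is the barrier?

A: What follows is free energy (low modes after Grimme, 1 atm) at B3LYP-D3(BJ)/def2-SVP in the gas phase wherever nothing else is named, with each barrier counted from the reactant at its lowest located minimum. With the other functionals on the same structures, the calculation gives a barrier in free energy (low modes after Grimme, 1 atm) above the reactant at its lowest located minimum at PBE0-D3(BJ)/def2-SVP//B3LYP-D3(BJ)/def2-SVP in the gas phase that comes to 24.9 kcal/mol. Next comes a barrier in free energy (low modes after Grimme, 1 atm) above the reactant at its lowest located minimum at M06-2X/def2-TZVP//B3LYP-D3(BJ)/def2-SVP in the gas phase that comes to 28.2 kcal/mol. Then there is a barrier in free energy (low modes after Grimme, 1 atm) above the reactant at its lowest located minimum at ωB97X-D/def2-SVP//B3LYP-D3(BJ)/def2-SVP in the gas phase that comes to 28.8 kcal/mol. The functional of the geometries closes the series with a barrier in free energy (low modes after Grimme, 1 atm) above the reactant at its lowest located minimum at B3LYP-D3(BJ)/def2-SVP in the gas phase that comes to 22.4 kcal/mol. The blind forecast of 29.0 kcal/mol for the barrier in free energy (low modes after Grimme, 1 atm) above the reactant at its lowest located minimum at B3LYP-D3(BJ)/def2-SVP in the gas phase was 6.6 kcal/mol too high.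

B: Does a continuum medium move it?

A: Going from the gas phase to the SMD (solvation model based on density) continuum model of acetonitrile at B3LYP-D3(BJ)/def2-SVP, in electronic energy, lowers the barrier, counted from the reactant at its lowest located minimum, by 1.5 kcal/mol. For the other medium, going from the gas phase to the SMD (solvation model based on density) continuum model of toluene at B3LYP-D3(BJ)/def2-SVP, in electronic energy, moves the barrier, counted from the reactant at its lowest located minimum, by 0.8 kcal/mol, which counts as about the same.

B: And the far end of the step?

A: That end carries a reaction energy in free energy (low modes after Grimme, 1 atm) between the separate, relaxed molecules of the two sides at B3LYP-D3(BJ)/def2-SVP in the gas phase that comes to -16.2 kcal/mol.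

B: What does the saddle point look like?

A: On the sulfur side, the optimised structure has S4-C9 measuring 2.52 Å at the transition state, against S4-C9 measuring 1.84 Å at the product end of the path. The blind forecast of 2.60 Å for S4-C9 at the transition state was 0.08 Å too long, which counts as a hit. On the oxygen side, the path offers O5-C7 measuring 1.44 Å at the reactant end of the path and O5-C7 measuring 1.86 Å at the transition state. The forecast of 1.95 Å for O5-C7 was 0.09 Å too long, which counts as a hit. The charges are IAO charges and the bond orders are of Wiberg's kind, in the IAO basis.

B: So how far have the bonds come?

A: The saddle point carries an S4-C9 bond order of 0.34 at the transition state and an O5-C7 bond order of 0.46. Around the ring stand a C1-O5 bond order of 1.39, a C7-C6 bond order of 1.29 and an S4-C1 bond order of 1.38. The sixth ring bond shows a C6-C9 bond order of 1.47.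

B: And the charges on the two heteroatoms?

A: Oxygen goes from a charge of -0.29 e on O5 at the reactant end of the path to a charge of -0.38 e on O5 at the transition state. Sulfur goes from a charge of -0.20 e on S4 at the reactant end of the path to a charge of -0.13 e on S4 at the transition state.

B: Where does that leave the transition state?

A: Along the path the bonds change in one stage. S4-C9 has covered 35% of the way to its product bond order at the transition state, and O5-C7 has covered 48% of the way to its product bond order. On average the two forming and breaking bonds stand at 42% of their change in bond order. The blind forecast that the transition state would be early does not hold: this is a central transition state.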